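`CN(C)[C:2](=[CH2:7])[O:8][CH2:1]/[CH:5]=[CH:3]/CO`

Before any number is quoted, what actually changes? Six atoms form the ring at the saddle point: C7, C2, O8, C1, C5 and C3, arranged as a chair. In `CN(C)[C:2](=[CH2:7])[O:8][CH2:1]/[CH:5]=[CH:3]/CO` the chain runs from the methylene end C7 through C2 and O8 to C1, then on to C5 and C3. C7-C3 forms and O8-C1 breaks. C2-O8 rises to a double bond, as does C1-C5, while C7-C2 drops to a single bond and C5-C3 drops to a single bond. The result is the amide `CN(C)[C:2]([CH2:7][C@@H:3](CO)[CH:5]=[CH2:1])=[O:8]`, with C3 now bearing the hydroxymethyl group and the vinyl group.

How high is the saddle point, and counted how? A convention has to be fixed: unless something else is named, an energy here is an electronic energy at ωB97M-V/def2-TZVP on geometries from B3LYP-D3(BJ)/def2-SVP in the gas phase, and a barrier is counted from the reactant at its lowest located minimum. On that footing the climb comes out as a barrier of 24.5 kcal/mol in electronic energy above the reactant at its lowest located minimum at ωB97M-V/def2-TZVP//B3LYP-D3(BJ)/def2-SVP in the gas phase.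

What happens to this figure when the vibrations enter? With the zero-point term the calculation gives a barrier of 22.7 kcal/mol in electronic energy with zero-point energy above the reactant at its lowest located minimum at ωB97M-V/def2-TZVP//B3LYP-D3(BJ)/def2-SVP in the gas phase. The thermal terms then lead to a barrier of 22.6 kcal/mol in enthalpy above the reactant at its lowest located minimum at ωB97M-V/def2-TZVP//B3LYP-D3(BJ)/def2-SVP in the gas phase. With the entropy included one arrives at a barrier of 22.9 kcal/mol in free energy (harmonic, 1 atm) above the reactant at its lowest located minimum at ωB97M-V/def2-TZVP//B3LYP-D3(BJ)/def2-SVP in the gas phase. As a shift, going from electronic energy to free energy (harmonic, 1 atm) at B3LYP-D3(BJ)/def2-SVP in the gas phase lowers the barrier, counted from the reactant at its lowest located minimum, by 1.6 kcal/mol.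

Does the answer depend on how the softest vibrations are handled? In the treatment after Grimme, each vibration's entropy is placed between that of a harmonic oscillator and that of a free rotor, moving toward the rotor as the vibration gets softer, while zero-point energy and enthalpy remain harmonic. Treated so, the step has a barrier of 22.9 kcal/mol in free energy (low modes after Grimme, 1 atm) above the reactant at its lowest located minimum at ωB97M-V/def2-TZVP//B3LYP-D3(BJ)/def2-SVP in the gas phase.

What do other levels say on the same geometries? Side by side, the barrier in electronic energy above the reactant at its lowest located minimum in the gas phase, always with the saddle point and the minima on both sides as optimised at B3LYP-D3(BJ)/def2-SVP, comes to 19.7 kcal/mol at B3LYP-D3(BJ)/def2-SVP, 20.4 kcal/mol at B3LYP/6-31G(d), 18.3 kcal/mol at B3LYP-D3(BJ)/def2-TZVP, 24.7 kcal/mol at M06-2X/6-311+G(d,p) and 24.5 kcal/mol at ωB97M-V/def2-TZVP. Taken one at a time, set against B3LYP-D3(BJ)/def2-SVP, B3LYP/6-31G(d)//B3LYP-D3(BJ)/def2-SVP moves the barrier, counted from the reactant at its lowest located minimum, by 0.7 kcal/mol, which counts as about the same, both in electronic energy in the gas phase. Next, set against B3LYP-D3(BJ)/def2-SVP, B3LYP-D3(BJ)/def2-TZVP//B3LYP-D3(BJ)/def2-SVP lowers the barrier, counted from the reactant at its lowest located minimum, by 1.4 kcal/mol, both in electronic energy in the gas phase. Further, set against B3LYP-D3(BJ)/def2-SVP, M06-2X/6-311+G(d,p)//B3LYP-D3(BJ)/def2-SVP raises the barrier, counted from the reactant at its lowest located minimum, by 5.0 kcal/mol, both in electronic energy in the gas phase.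

And a surrounding medium? For acetonitrile, going from the gas phase to the SMD (solvation model based on density) continuum model of acetonitrile at B3LYP-D3(BJ)/def2-SVP, in electronic energy, lowers the barrier, counted from the reactant at its lowest located minimum, by 1.4 kcal/mol. For toluene, going from the gas phase to the SMD (solvation model based on density) continuum model of toluene at B3LYP-D3(BJ)/def2-SVP, in electronic energy, moves the barrier, counted from the reactant at its lowest located minimum, by 0.6 kcal/mol, which counts as about the same.

One question is left, the standard state. With that changed as well, the computed value is a barrier of 22.9 kcal/mol in free energy (low modes after Grimme, 1 M) above the reactant at its lowest located minimum at ωB97M-V/def2-TZVP//B3LYP-D3(BJ)/def2-SVP in the gas phase.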